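Look at what is drawn, class: `C[N+:5](=[CH2:1])[N-:3]C(=O)C(F)(F)F.CC(=O)N[CH:8]=[CH2:9]>>CC(=O)N[C@@H:8]1[CH2:1][N:5](C)[N:3](C(=O)C(F)(F)F)[CH2:9]1`. What sits on the reacting atoms? N5 carries a methyl group and the formal positive charge, and it is double-bonded to the methylene end C1. N3 carries the formal negative charge and a trifluoroacetyl group. On the other partner, the acetamido group sits on C8, and C9 is a bare methylene end. Two bonds form: C1-C8 forms and N3-C9 forms. C1-N5 drops to a single bond and C8-C9 drops to a single bond. The ring of the product has five atoms.

As drawn, from left to right, this step is a 1,3-dipolar cycloaddition of an azomethine imine to an alkene.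

What would you expect from the structures alone? The forecaster reasoned that C9 is the nucleophilic end of the alkene and C1 the electrophilic end of the dipole. It reasoned that joining C1 to C8 runs against that natural polarization. The forecaster concluded that the barrier should sit above that of a well-matched cycloaddition. It argued that two pi bonds traded for two sigma bonds should make the step strongly favorable. The forecaster also reasoned that the trifluoroacetyl group stabilizes N3 in the dipole, so the drop should stop short of that of an unstabilized dipole.

So how high is the climb? Before any number, one convention: what follows is electronic energy at ωB97M-V/def2-TZVP on geometries from B3LYP-D3(BJ)/def2-SVP in the gas phase, with each barrier counted from the separated molecules, wherever nothing else is named. The calculation gives a barrier that comes to 12.3 kcal/mol above the separated molecules, in electronic energy at ωB97M-V/def2-TZVP//B3LYP-D3(BJ)/def2-SVP in the gas phase. On the height of this climb, the blind forecast of 17.0 kcal/mol for the barrier in electronic energy above the separated molecules at ωB97M-V/def2-TZVP//B3LYP-D3(BJ)/def2-SVP in the gas phase proved 4.7 kcal/mol too high.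

Now go through the kinds of energy. With zero-point energy you have a barrier that comes to 13.7 kcal/mol above the separated molecules, in electronic energy with zero-point energy at ωB97M-V/def2-TZVP//B3LYP-D3(BJ)/def2-SVP in the gas phase. Enthalpy comes next, with a barrier that comes to 13.1 kcal/mol above the separated molecules, in enthalpy at ωB97M-V/def2-TZVP//B3LYP-D3(BJ)/def2-SVP in the gas phase. Free energy brings a barrier that comes to 27.9 kcal/mol above the separated molecules, in free energy (harmonic, 1 atm) at ωB97M-V/def2-TZVP//B3LYP-D3(BJ)/def2-SVP in the gas phase.

What does the treatment of low modes after Grimme do? It gives each vibration an entropy between that of a harmonic oscillator and that of a free rotor, closer to the rotor the softer the vibration. That treatment yields a barrier that comes to 28.4 kcal/mol above the separated molecules, in free energy (low modes after Grimme, 1 atm) at ωB97M-V/def2-TZVP//B3LYP-D3(BJ)/def2-SVP in the gas phase. Change the standard state and the harmonic treatment gives a barrier that comes to 26.0 kcal/mol above the separated molecules, in free energy (harmonic, 1 M) at ωB97M-V/def2-TZVP//B3LYP-D3(BJ)/def2-SVP in the gas phase. The treatment of low modes then gives a barrier that comes to 26.5 kcal/mol above the separated molecules, in free energy (low modes after Grimme, 1 M) at ωB97M-V/def2-TZVP//B3LYP-D3(BJ)/def2-SVP in the gas phase.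

What happens if you hold the geometries and change the method? Here they stand side by side: keeping the structures of the saddle point and of the minima on both sides as B3LYP-D3(BJ)/def2-SVP gave them, the barrier in electronic energy above the separated molecules in the gas phase is 6.2 kcal/mol at B3LYP-D3(BJ)/def2-SVP, 5.6 kcal/mol at B3LYP-D3(BJ)/6-31G(d), 10.4 kcal/mol at M06-2X/6-311+G(d,p), 9.3 kcal/mol at PBE0-D3(BJ)/def2-TZVP and 12.3 kcal/mol at ωB97M-V/def2-TZVP. Now take them one at a time. First, with B3LYP-D3(BJ)/def2-SVP as the reference, B3LYP-D3(BJ)/6-31G(d)//B3LYP-D3(BJ)/def2-SVP moves the barrier, counted from the separated molecules, by no more than 0.6 kcal/mol, in electronic energy in the gas phase: the two values count as about the same. Next, with B3LYP-D3(BJ)/def2-SVP as the reference, PBE0-D3(BJ)/def2-TZVP//B3LYP-D3(BJ)/def2-SVP gives a barrier, counted from the separated molecules, that is 3.1 kcal/mol higher, in electronic energy in the gas phase. And finally, with B3LYP-D3(BJ)/def2-SVP as the reference, M06-2X/6-311+G(d,p)//B3LYP-D3(BJ)/def2-SVP gives a barrier, counted from the separated molecules, that is 4.2 kcal/mol higher, in electronic energy in the gas phase.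

Where does the step lead? The path ends with a -32.4 kcal/mol reaction energy between the minima at the two ends of the path, in electronic energy at ωB97M-V/def2-TZVP//B3LYP-D3(BJ)/def2-SVP in the gas phase. The geometry's own method has a -25.9 kcal/mol reaction energy between the minima at the two ends of the path, in electronic energy at B3LYP-D3(BJ)/def2-SVP in the gas phase. The whole step shows a -42.7 kcal/mol reaction energy between the separate, relaxed molecules of the two sides, in electronic energy at ωB97M-V/def2-TZVP//B3LYP-D3(BJ)/def2-SVP in the gas phase. The blind forecast of -30.0 kcal/mol for the reaction energy in electronic energy between the separate, relaxed molecules of the two sides at ωB97M-V/def2-TZVP//B3LYP-D3(BJ)/def2-SVP in the gas phase proved 12.7 kcal/mol too high.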